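`FC(F)(F)[C:7]#[N+:5][S-:2].C[C:3]1=[CH:8]CCCC1=O`

When only the group on C7 changes, which quantity moves along with the barrier?

Start from what stays put. One reactant is always the ring ketone `C[C:3]1=[CH:8]CCCC1=O`. Its ring double bond joins C3, which carries the methyl group and stands next to the carbonyl carbon, to C8, which carries one hydrogen. The other reactant is a three-atom chain of C7, N5 and S2, with a formal plus charge on N5 and a formal minus charge on S2. The whole step, written out for the trifluoromethyl member: `FC(F)(F)[C:7]#[N+:5][S-:2].C[C:3]1=[CH:8]CCCC1=O>>C[C@@:3]12C(=O)CCC[C@@H:8]1[S:2][N:5]=[C:7]2C(F)(F)F`. C7-C3 forms and S2-C8 forms. C3-C8 drops to a single bond. C7-N5 is drawn triple on the left and double on the right. The product `C[C@@]12C(=O)CCC[C@@H]1SN=C2C(F)(F)F` carries a new five-membered ring, with sulfur and nitrogen as neighbours, fused to the six-membered ring of the ketone, and the formal charges are gone.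

What differs sits directly on a reacting atom. C7 bears the trifluoromethyl group in `FC(F)(F)[C:7]#[N+:5][S-:2]`, the difluoromethyl group in `FC(F)[C:7]#[N+:5][S-:2]`, the methyl group in `C[C:7]#[N+:5][S-:2]` and hydrogen in `[CH:7]#[N+:5][S-:2]`. As drawn, three members put a carbon on C7 and one puts hydrogen there. Two of those three carbons carry fluorine. S2 stays two bonds away from C7 in every member, with N5 in between.

Questions to keep open: How high is each barrier? How far have the two new bonds come at the transition state? What else shifts from member to member along with the barrier?

Barriers now. Energies are given in electronic energy at ωB97M-V/def2-TZVP//B3LYP-D3(BJ)/def2-SVP in the gas phase, unless something else is named, and a barrier is counted from the separated molecules. Start with the two members that have fluorine on the group: the barrier in electronic energy above the separated molecules at ωB97M-V/def2-TZVP//B3LYP-D3(BJ)/def2-SVP in the gas phase for the trifluoromethyl member, 4.3 kcal/mol, and that for the difluoromethyl member, 3.5 kcal/mol, are about the same. Then the methyl and hydrogen pair: the barrier in electronic energy above the separated molecules at ωB97M-V/def2-TZVP//B3LYP-D3(BJ)/def2-SVP in the gas phase for the methyl member, 5.3 kcal/mol, and that for the hydrogen member, 6.2 kcal/mol, are about the same. Across all four, the calculation gives a range of 2.7 kcal/mol between the lowest and the highest value of the barrier in electronic energy above the separated molecules at ωB97M-V/def2-TZVP//B3LYP-D3(BJ)/def2-SVP in the gas phase in the series.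

Before the transition states, a reminder to myself: the bond orders are of Wiberg's kind, in the IAO basis and the charges are IAO charges, at B3LYP-D3(BJ)/def2-SVP. Where on the path do these saddle points stand? The transition state is early in all four members. Has one of the two new bonds come further than the other? S2-C8 and C7-C3 are about equally far along at the transition state of the hydrogen member, and S2-C8 and C7-C3 are about equally far along at the transition state of the trifluoromethyl member.

Now the distances themselves, C7-C3 to begin with. In rising order of the length of C7-C3 at the transition state: the hydrogen member, 2.23 Å; the difluoromethyl member, 2.28 Å, and the methyl member, 2.29 Å, and the trifluoromethyl member, 2.31 Å, about the same. Then the other new bond. In rising order of the length of S2-C8 at the transition state: the methyl member, 2.51 Å; the difluoromethyl member, 2.63 Å; the hydrogen member, 2.70 Å; the trifluoromethyl member, 2.74 Å. Does the S2-C8 distance go along with the barrier?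

Among the four members, in two of the three pairs that differ in both, the lower barrier in electronic energy above the separated molecules at ωB97M-V/def2-TZVP//B3LYP-D3(BJ)/def2-SVP in the gas phase goes with the longer S2-C8 distance at the transition state, in the other one with the shorter: the two do not go one way together.

On to C7, the atom that carries the varied group, and its charge at the transition state. In rising order of the charge on C7 at the transition state: the hydrogen member, -0.03 e; the trifluoromethyl member, 0.02 e; the difluoromethyl member, 0.07 e; the methyl member, 0.15 e. Does the charge on C7 go along with the barrier?

Among the four members, in two of the three pairs that differ in both, the lower barrier in electronic energy above the separated molecules at ωB97M-V/def2-TZVP//B3LYP-D3(BJ)/def2-SVP in the gas phase goes with the more positive charge on C7 at the transition state, in the other one with the more negative: the two do not go one way together.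

At the other end of the chain, in rising order of the charge on S2 at the transition state: the hydrogen member, 0.02 e; the methyl member, 0.05 e; the difluoromethyl member, 0.08 e, and the trifluoromethyl member, 0.08 e, about the same.

Last comes the energy of the whole step, from the two reactants to the fused product. In rising order of the reaction energy in electronic energy between the separate, relaxed molecules of the two sides at ωB97M-V/def2-TZVP//B3LYP-D3(BJ)/def2-SVP in the gas phase: the trifluoromethyl member, -55.7 kcal/mol; the difluoromethyl member, -54.2 kcal/mol; the hydrogen member, -47.4 kcal/mol; the methyl member, -45.2 kcal/mol. Does the reaction energy go along with the barrier here?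

Among the four members, in every pair that differs in both, the lower barrier in electronic energy above the separated molecules at ωB97M-V/def2-TZVP//B3LYP-D3(BJ)/def2-SVP in the gas phase goes with the lower reaction energy between the separate, relaxed molecules of the two sides.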